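`COC[S:1]C.N#Cc1ccc([C:6](=[O:9])[O:4][OH:5])cc1`

Sulfur S1 carries a methyl group and a methoxymethyl group and has no bond to oxygen. Its partner is a peracid: the carbonyl carbon C6 holds the double-bonded O9, the single-bonded O4 and a benzene ring with a cyano group at the opposite ring position, and O4 is joined to O5, which bears H5. The step as drawn is `COC[S:1]C.N#Cc1ccc([C:6](=[O:9])[O:4][OH:5])cc1>>COC[S@:1](C)=[O:5].N#Cc1ccc([C:6]([OH:9])=[O:4])cc1`. The step drawn here, read from left to right, is an oxidation of a sulfide or thiophene at sulfur by a peracid. Reading the two sides against each other, S1-O5 forms and O5-O4 breaks, so O5 passes from the peracid to sulfur. O5-H5 breaks as well and H5-O9 forms, so H5 ends on O9. C6-O9 drops to a single bond, and O4-C6 rises to a double bond. In the product acid, O4 is the double-bonded oxygen on C6 and O9 carries the former H5.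

The saddle point of this step and the minima on both sides were optimised at B3LYP-D3(BJ)/def2-SVP in the gas phase; each further level here is a single point on those geometries. Two questions are open. How high does the saddle point stand above the separated molecules at each level? And how far does each barrier lie from the one at the level of the geometry? Energies are given in electronic energy at B3LYP-D3(BJ)/def2-SVP in the gas phase, unless something else is named, and a barrier is counted from the separated molecules. At the level of the geometry, the calculation finds a barrier in electronic energy above the separated molecules at B3LYP-D3(BJ)/def2-SVP in the gas phase that comes to 2.8 kcal/mol. The step as a whole comes out with a reaction energy of -29.7 kcal/mol in electronic energy between the separate, relaxed molecules of the two sides at B3LYP-D3(BJ)/def2-SVP in the gas phase.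

The first single point uses another density functional and another basis set. It yields a barrier in electronic energy above the separated molecules at M06-2X/6-311+G(d,p)//B3LYP-D3(BJ)/def2-SVP in the gas phase that comes to 15.4 kcal/mol. For the step as a whole it yields a reaction energy of -32.5 kcal/mol in electronic energy between the separate, relaxed molecules of the two sides at M06-2X/6-311+G(d,p)//B3LYP-D3(BJ)/def2-SVP in the gas phase. Going from B3LYP-D3(BJ)/def2-SVP to M06-2X/6-311+G(d,p)//B3LYP-D3(BJ)/def2-SVP, in electronic energy in the gas phase, raises the barrier, counted from the separated molecules, by 12.6 kcal/mol.

The second single point keeps that density functional and changes the basis set. This level gives a barrier in electronic energy above the separated molecules at M06-2X/def2-TZVP//B3LYP-D3(BJ)/def2-SVP in the gas phase that comes to 17.8 kcal/mol. The step as a whole then carries a reaction energy of -42.5 kcal/mol in electronic energy between the separate, relaxed molecules of the two sides at M06-2X/def2-TZVP//B3LYP-D3(BJ)/def2-SVP in the gas phase. Going from B3LYP-D3(BJ)/def2-SVP to M06-2X/def2-TZVP//B3LYP-D3(BJ)/def2-SVP, in electronic energy in the gas phase, raises the barrier, counted from the separated molecules, by 15.0 kcal/mol.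

The third single point changes the density functional and keeps that basis set. It returns a barrier in electronic energy above the separated molecules at ωB97M-V/def2-TZVP//B3LYP-D3(BJ)/def2-SVP in the gas phase that comes to 14.5 kcal/mol. For the step as a whole it returns a reaction energy of -42.6 kcal/mol in electronic energy between the separate, relaxed molecules of the two sides at ωB97M-V/def2-TZVP//B3LYP-D3(BJ)/def2-SVP in the gas phase. Going from B3LYP-D3(BJ)/def2-SVP to ωB97M-V/def2-TZVP//B3LYP-D3(BJ)/def2-SVP, in electronic energy in the gas phase, raises the barrier, counted from the separated molecules, by 11.7 kcal/mol.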